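Made and broken in `[H]/N=[C:1](/N)[NH:7][CH:3]=[O:4]>>[H]/N=[C:1](/N)[O:4]/[CH:3]=[N:7]/[H]`: C1-O4 has to be made, N7-C1 has to be broken. The steps classed with this one are steps that start from one molecule, taken from two public data sets and computed anew; they share one pattern of bonds with it: a carbon-oxygen bond forms, a carbon-nitrogen bond breaks, a carbon-nitrogen single bond becomes a double bond and a carbon-oxygen double bond becomes a single bond. In the steps of one class the same bonds change and the same ones share an atom; the members have at most 10 non-hydrogen atoms.

The reactant is an open chain with three nitrogens and one oxygen. C1 is the central carbon of a guanidine unit: it carries a double bond to an imino nitrogen with its one hydrogen, a single bond to an amino group, and a single bond to N7. N7 bears one hydrogen and links C1 to C3. C3 is a formyl carbon, with one hydrogen and a double bond to O4, and O4 is the terminal atom of the chain, bonded to nothing else. C1 and O4 stand three bonds apart along the chain, through N7 and C3. At the saddle point C1, N7, C3 and O4 form a ring of four atoms. Alongside the making and breaking, N7-C3 rises to a double bond and C3-O4 drops to a single bond. New in the product is an oxygen bridge: C1 bears O4 in place of N7, O4 joins C1 to C3, and N7 ends the chain with its one hydrogen.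

Counted from the minimum at the reactant end of the path: electronic energies, gas phase, geometries from B3LYP-D3(BJ)/def2-SVP throughout. -0.5 kcal/mol: by so much this step's barrier moves from B3LYP-D3(BJ)/def2-SVP, 56.0 kcal/mol, to ωB97M-V/def2-TZVP, 55.5 kcal/mol. The class's own record, 122 steps computed alike: a median move of -1.3 kcal/mol, eight of ten from -2.6 kcal/mol to +2.0 kcal/mol: this step lies inside that span. The class moves by -1.3 kcal/mol in the median, by less than its allowance; on a single step the median may help or not; for a next step computed alike expect the barrier at ωB97M-V/def2-TZVP within 3.3 kcal/mol of its barrier at B3LYP-D3(BJ)/def2-SVP plus the class's median: it held in eight of ten or more of these steps. With nothing added this step's barrier at B3LYP-D3(BJ)/def2-SVP lies 0.5 kcal/mol from the one at ωB97M-V/def2-TZVP; the class's median brings it to 54.7 kcal/mol, which is 0.8 kcal/mol off: within the allowance; here the barrier at B3LYP-D3(BJ)/def2-SVP taken as it is lies nearer than the sum. This step belongs to the 122 steps counted.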